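How much does it cost to join these two molecules at one carbon? Here they are, as drawn: `c12nc(cc([C@@H]3O[C@@H](c4cc(c(Cl)cc4)Cl)[N:7]4[C@@H]3CCCC4)c2cccc1C(F)(F)F)C(F)(F)F.CNC([CH2:4][Cl:1])=O>>CNC(=O)[CH2:4][N@+:7]12CCCC[C@@H]1[C@H](c1cc(C(F)(F)F)nc3c(C(F)(F)F)cccc13)O[C@H]2c1ccc(Cl)c(Cl)c1.[Cl-:1]`

What happens here is a substitution of halide by a tertiary amine.

Take the substrate on the left. It is bicyclic: a five-membered ring holding one oxygen shares an edge with a six-membered ring. N7 sits on that shared edge, carries three carbons and bears no hydrogen. One of those three carbons also bears the ring oxygen and a dichlorophenyl ring. In the chloroacetamide, C4 is a methylene carbon between Cl1 and the amide carbonyl. On the right, N7 carries four carbons and a formal positive charge, and Cl1 is a chloride anion. Two bonds have to change: N7-C4 forms and C4-Cl1 breaks.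

What do those two bonds look like in the structures? Take the breaking bond: the calculation gives C4-Cl1 of length 1.78 Å at the path's reactant end. Against that stand N7-C4 at 1.99 Å and C4-Cl1 at 2.39 Å at the transition state, and the new bond has N7-C4 measuring 1.50 Å at the end of the path.

How far has each bond changed at the saddle point? A word on terms: GFN2-xTB provided charges and Wiberg bond orders. The computed structure shows an N7-C4 bond order of 0.40 in the transition structure and a C4-Cl1 bond order of 0.46.

Which molecule gives electrons? The substrate has given up charge at the transition state, and the chloroacetamide has taken up charge at the saddle point.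

Now for the cost you were asked about. The neural network potential OrbMol v2 gave energies and coordinates. Note that gas-phase free energy (298 K and 1 atm, low modes after Grimme) is meant, measured from the complex of both partners, save where noted. For the step as drawn, you get a barrier of 41.2 kcal/mol. The path started from one starting conformer. The potential mimics ωB97M-V/def2-TZVPD.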